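`C[C:6](=[O:4])[C:3](O)(O)[C:9](C)=O`

C9-O4 has to form and C3-C9 has to break in the step `C[C:6](=[O:4])[C:3](O)(O)[C:9](C)=O>>C[C:6]([O:4][C:9](C)=O)=[C:3](O)O`. Its class: steps of two public data sets, computed anew, in which bonds between the same elements form, break and change their order in the same pattern.

The reactant, `C[C:6](=[O:4])[C:3](O)(O)[C:9](C)=O`, is one open-chain molecule with a backbone of five carbons, and it is a geminal diol. At the centre of that chain stands C3, which bears two hydroxyl groups and has C6 and C9 as its two carbon neighbours. C6 is a ketone carbon: it is doubly bonded to O4 and carries a methyl group. C9 is a ketone carbon as well, with a methyl group of its own and a carbonyl oxygen that has no label. Its double bond to that oxygen stays double on both sides of the arrow. As drawn, C6 and C9 carry the same groups, and the labels pick out the acetyl group of C6 as the one that supplies the oxygen and the acetyl group of C9 as the one that departs from C3.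

One molecule goes to one molecule, with no partner, and no hydrogen changes its place. C9-O4 forms between the oxygen of one carbonyl and the carbon of the other. C3-C9 breaks. C3-C6 rises to a double bond, and C6-O4 drops to a single bond. At the saddle point the reacting atoms C3, C6, O4 and C9 form a ring of four atoms. Neither drawn structure holds a ring.

The product, `C[C:6]([O:4][C:9](C)=O)=[C:3](O)O`, is an enol ester: new in it is the acetyl group on O4, and C3 now bears its two hydroxyl groups on a carbon-carbon double bond.

Geometries from B3LYP-D3(BJ)/def2-SVP; on them electronic energies in the gas phase, barriers from the minimum at the reactant end of the path. From B3LYP/def2-SVP to B3LYP-D3(BJ)/def2-SVP this step's barrier goes from 49.1 kcal/mol to 49.4 kcal/mol: by +0.3 kcal/mol. The 241 steps of its class computed alike show +0.3 kcal/mol in the median for that change, eight of ten between -0.4 kcal/mol and +0.7 kcal/mol: this step lies inside that span. A small median move, +0.3 kcal/mol: what counts on a next step of this class computed alike is the allowance, 0.7 kcal/mol around the barrier at B3LYP/def2-SVP with the median added: it held in eight of ten or more of these steps. On this step itself 49.1 kcal/mol with the median added gives 49.4 kcal/mol, 0.0 kcal/mol from the 49.4 kcal/mol at B3LYP-D3(BJ)/def2-SVP: within that allowance; taken as it is, the barrier at B3LYP/def2-SVP misses that at B3LYP-D3(BJ)/def2-SVP by 0.3 kcal/mol; this step is one of the 241 steps counted.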